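`C1C[CH2:5][O:7][CH2:4][CH:1]=[CH:2]1`

Start with a ring of six atoms, the reacting atoms at the saddle point of this step: C2, C1, C4, O7, C5 and H5. Here is the step as drawn: `C1C[CH2:5][O:7][CH2:4][CH:1]=[CH:2]1>>C(C[CH:5]=[O:7])[CH2:2][CH:1]=[CH2:4]`. What do you read off these structures? The reactant is a seven-membered ring with O7 as its one oxygen. The product is an open chain, with a carbon-oxygen double bond at one end and a carbon-carbon double bond at the other. Now follow the atoms. C5-H5 breaks and C2-H5 forms, so H5 passes from C5 to C2. O7-C4 breaks, and that opens the ring. C5-O7 rises to a double bond, C4-C1 rises to a double bond, and C1-C2 drops to a single bond.

Where do the structures come from? The saddle point and the minima on both sides were optimised at B3LYP-D3(BJ)/def2-SVP, and every other level here is a single point on those geometries. Two questions are open. How high is the barrier at each level? And how far does the number differ from level to level?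

To fix the terms, the level is B3LYP-D3(BJ)/def2-SVP in the gas phase and the energies are given in electronic energy, unless something else is named; a barrier is counted from the minimum at the reactant end of the path. What do you get on the geometries' own level? The calculation gives a 51.6 kcal/mol barrier in electronic energy above the minimum at the reactant end of the path at B3LYP-D3(BJ)/def2-SVP in the gas phase. Take the single points next, one functional after the other. The first of them yields a 58.2 kcal/mol barrier in electronic energy above the minimum at the reactant end of the path at M06-2X/def2-TZVP//B3LYP-D3(BJ)/def2-SVP in the gas phase. The second yields a 55.8 kcal/mol barrier in electronic energy above the minimum at the reactant end of the path at ωB97M-V/def2-TZVP//B3LYP-D3(BJ)/def2-SVP in the gas phase.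

And the two ends of the path, what lies between them? The optimised structures come out with a reaction energy in electronic energy between the minima at the two ends of the path at B3LYP-D3(BJ)/def2-SVP in the gas phase that comes to 0.5 kcal/mol. The first single point gives a reaction energy in electronic energy between the minima at the two ends of the path at M06-2X/def2-TZVP//B3LYP-D3(BJ)/def2-SVP in the gas phase that comes to 1.7 kcal/mol. The second gives a reaction energy in electronic energy between the minima at the two ends of the path at ωB97M-V/def2-TZVP//B3LYP-D3(BJ)/def2-SVP in the gas phase that comes to 0.1 kcal/mol.

Now the shifts of the barrier, in the same order. What separates the first single point from the geometries' own level? In the calculation, going from B3LYP-D3(BJ)/def2-SVP to M06-2X/def2-TZVP//B3LYP-D3(BJ)/def2-SVP, in electronic energy in the gas phase, raises the barrier, counted from the minimum at the reactant end of the path, by 6.6 kcal/mol. And the second single point? Here, going from B3LYP-D3(BJ)/def2-SVP to ωB97M-V/def2-TZVP//B3LYP-D3(BJ)/def2-SVP, in electronic energy in the gas phase, raises the barrier, counted from the minimum at the reactant end of the path, by 4.2 kcal/mol.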